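`O=c1o[cH:8][c:7](C(F)(F)F)[cH:5][cH:4]1.CO[C:3]#[CH:6]>>CO[C:3]1=[CH:6][C@@H:8]2OC(=O)[C@H:4]1[CH:5]=[C:7]2C(F)(F)F`

`O=c1o[cH:8][c:7](C(F)(F)F)[cH:5][cH:4]1.CC(C)(C)[C:3]#[CH:6]>>CC(C)(C)[C:3]1=[CH:6][C@H:8]2OC(=O)[C@@H:4]1[CH:5]=[C:7]2C(F)(F)F`

Read from left to right, both reactions drawn here are of one class: each is a Diels-Alder reaction of a 2-pyrone with an alkyne.

One group separates the two drawings: the methoxy member has a methoxy group on C3 of the alkyne, and the tert-butyl member has a tert-butyl group there. The methoxy group is joined to C3 through its oxygen, the tert-butyl group through its central carbon. C3 is a reacting atom and gains a bond, so the changed group sits on an atom of a new bond. The other alkyne carbon, C6, carries a hydrogen in both members.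

The partner is the same pyrone in both reactions: a six-membered ring of five carbons and one oxygen, with a carbonyl group beside the ring oxygen. Its trifluoromethyl group stands on C7, between C8 and C5, and C8, C5 and C4 each carry a hydrogen.

Two bonds form: C4-C3 and C8-C6. None breaks. C3-C6 goes from a triple to a double bond. C4-C5 drops to a single bond, C7-C8 drops to a single bond, and C5-C7 rises to a double bond.

Each product is a bridged lactone. C4 and C8 are now linked by three routes: through C3 and C6, through C5 and C7, and through the ester unit of the old pyrone. The product of the methoxy member keeps its methoxy group on C3, and that of the tert-butyl member keeps its tert-butyl group there.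

Every barrier below is an electronic energy at B3LYP-D3(BJ)/def2-SVP; each structure is the one optimised in the gas phase, and the solvent model is laid on it by a single point; no lower barrier is named where the two lie within 1.0 kcal/mol; both members' barriers are counted from the separated molecules.

For the methoxy member the barrier in the gas phase is 14.8 kcal/mol, for the tert-butyl member it is 17.1 kcal/mol: the two lie 2.3 kcal/mol apart, and the methoxy member has the lower barrier.

In a conductor-like polarizable continuum model of toluene the barrier is 15.2 kcal/mol for the methoxy member and 17.5 kcal/mol for the tert-butyl member, a gap of 2.3 kcal/mol with the methoxy member as the lower.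

The methoxy member's barrier moves by +0.4 kcal/mol from the gas phase to the conductor-like model of toluene, the tert-butyl member's by +0.4 kcal/mol; the gap, the tert-butyl member's barrier less the methoxy member's, stays at +2.3 kcal/mol: no move, to the tenth.

With 533 pairs of 315 reactions of this class counted, a barrier's move has a median size of 0.7 kcal/mol, a gap's move one of 0.2 kcal/mol, and eight of ten gaps move by no more than 0.5 kcal/mol; counted over the 344 pairs whose gap is called in the gas phase: the same order in the conductor-like model of toluene in 320, the other order in none, too close to call in 24; the count holds this pair too.

Turning to a further pair of the class, the estimate of the gap in the conductor-like model of toluene is the gap in the gas phase, to within 0.5 kcal/mol in eight cases of ten; the barriers themselves move at least twice as far: 0.7 kcal/mol in the median against 0.2 kcal/mol; what is counted is how the change of medium carries through a pair, not the error of the continuum model.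

Here the gap moves by 0.0 kcal/mol and so lies within the 0.5 kcal/mol that eight of ten keep; and the order stands: the lower barrier is the methoxy member's in the gas phase and in the conductor-like model of toluene.

How often such an estimate holds was counted on some computed cases of the class; for further cases it may hold less often.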